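`CC(C)/[C:2](C)=[S+:6]/[O-:3].COC(=O)[CH:4]=[CH2:5]`

C2 of the sulfine carries a methyl group and an isopropyl group, and a double bond joins it to S6, which bears O3. S6 has a formal positive charge and O3 a formal negative one. In the other partner, C4 carries the ester group and C5 is a methylene end. The reaction as drawn is `CC(C)/[C:2](C)=[S+:6]/[O-:3].COC(=O)[CH:4]=[CH2:5]>>COC(=O)[C@H:4]1[C@:2](C)(C(C)C)[S:6][O:3][CH2:5]1`.

The step drawn here, read from left to right, is a 1,3-dipolar cycloaddition of a sulfine (a thiocarbonyl oxide) to an alkene.

What must change? C2-C4 forms and O3-C5 forms. C2-S6 drops to a single bond and C4-C5 drops to a single bond. The product is a five-membered ring that holds sulfur and oxygen side by side.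

How high should the climb be? The forecaster reasoned that a bond between the two substituted centres C2 and C4 would cost distortion energy. It expected the ester group to speed the addition electronically. It thought the two effects would partly cancel. The forecaster expected a barrier somewhat above that of a dipolar cycloaddition free of such costs.

Where should the step end? The forecaster reasoned that two pi bonds would be traded for two sigma bonds. It thought the weak sulfur-oxygen bond in the ring and the quaternary carbon beside the sulfur would eat into that gain. It thought the sulfine would also lose zwitterionic stabilization at some cost. It expected a clearly exothermic step, though one that would give less than a ring without these features.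

Energies are given in electronic energy at ωB97M-V/def2-TZVP//B3LYP-D3(BJ)/def2-SVP in the gas phase, unless something else is named, and a barrier is counted from the complex of the two partners. For this saddle point the calculation gives a barrier of 25.2 kcal/mol in electronic energy above the complex of the two partners at ωB97M-V/def2-TZVP//B3LYP-D3(BJ)/def2-SVP in the gas phase. The blind forecast of 19.0 kcal/mol for the barrier in electronic energy above the complex of the two partners at ωB97M-V/def2-TZVP//B3LYP-D3(BJ)/def2-SVP in the gas phase came out 6.2 kcal/mol too low.

What does the climb look like in other kinds of energy? Zero-point energy comes in with a barrier of 26.2 kcal/mol in electronic energy with zero-point energy above the complex of the two partners at ωB97M-V/def2-TZVP//B3LYP-D3(BJ)/def2-SVP in the gas phase. Enthalpy brings a barrier of 24.8 kcal/mol in enthalpy above the complex of the two partners at ωB97M-V/def2-TZVP//B3LYP-D3(BJ)/def2-SVP in the gas phase.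

The free energy of activation is the free energy of the saddle point minus that of the starting minimum, and it is the quantity that enters the rate constant. The harmonic treatment gives a barrier of 30.0 kcal/mol in free energy (harmonic, 1 atm) above the complex of the two partners at ωB97M-V/def2-TZVP//B3LYP-D3(BJ)/def2-SVP in the gas phase. The other standard state gives a barrier of 30.0 kcal/mol in free energy (harmonic, 1 M) above the complex of the two partners at ωB97M-V/def2-TZVP//B3LYP-D3(BJ)/def2-SVP in the gas phase. A separate treatment of the low modes brings a barrier of 28.4 kcal/mol in free energy (low modes after Grimme, 1 atm) above the complex of the two partners at ωB97M-V/def2-TZVP//B3LYP-D3(BJ)/def2-SVP in the gas phase. Its counterpart for the other standard state is a barrier of 28.4 kcal/mol in free energy (low modes after Grimme, 1 M) above the complex of the two partners at ωB97M-V/def2-TZVP//B3LYP-D3(BJ)/def2-SVP in the gas phase.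

What happens when the geometries stay and the method changes? The barrier in electronic energy above the complex of the two partners in the gas phase, always with the saddle point and the minima on both sides as optimised at B3LYP-D3(BJ)/def2-SVP, comes to 17.3 kcal/mol at B3LYP-D3(BJ)/def2-SVP, 17.5 kcal/mol at M06-2X/6-31G(d), 21.9 kcal/mol at PBE0-D3(BJ)/def2-TZVP, 27.5 kcal/mol at ωB97X-D/def2-TZVP and 25.2 kcal/mol at ωB97M-V/def2-TZVP. Taking the levels in turn, set against B3LYP-D3(BJ)/def2-SVP, M06-2X/6-31G(d)//B3LYP-D3(BJ)/def2-SVP moves the barrier, counted from the complex of the two partners, by 0.2 kcal/mol, which counts as about the same, both in electronic energy in the gas phase. Next, set against B3LYP-D3(BJ)/def2-SVP, PBE0-D3(BJ)/def2-TZVP//B3LYP-D3(BJ)/def2-SVP raises the barrier, counted from the complex of the two partners, by 4.6 kcal/mol, both in electronic energy in the gas phase. Finally, set against B3LYP-D3(BJ)/def2-SVP, ωB97X-D/def2-TZVP//B3LYP-D3(BJ)/def2-SVP raises the barrier, counted from the complex of the two partners, by 10.2 kcal/mol, both in electronic energy in the gas phase.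

Where does the step lead? The ring closes with a reaction energy of -22.4 kcal/mol in electronic energy between the minima at the two ends of the path at ωB97M-V/def2-TZVP//B3LYP-D3(BJ)/def2-SVP in the gas phase. The geometry's own method has a reaction energy of -26.1 kcal/mol in electronic energy between the minima at the two ends of the path at B3LYP-D3(BJ)/def2-SVP in the gas phase. The blind forecast of -26.0 kcal/mol for the reaction energy in electronic energy between the minima at the two ends of the path at ωB97M-V/def2-TZVP//B3LYP-D3(BJ)/def2-SVP in the gas phase came out 3.6 kcal/mol too low.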